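`Cc1cc(CC)[c:5]c(N(C(C=C)=O)C[CH:9]=[CH2:7])c1Nc1ncc2cc(-c3c(c(cc(c3Cl)OC)OC)Cl)ccc2n1`

Here is the step, and the two bonds to find in it are C7-C5 and C7-C9: `Cc1cc(CC)[c:5]c(N(C(C=C)=O)C[CH:9]=[CH2:7])c1Nc1ncc2cc(-c3c(c(cc(c3Cl)OC)OC)Cl)ccc2n1>>COc1c(c(c(Cl)c(c1)OC)-c1cc2c(nc(Nc3c(C)cc([c:5]4[CH2:7][CH:9]CN(c34)C(=O)C=C)CC)nc2)cc1)Cl`. C7-C5 is the new bond; it closes between the radical carbon C5 of the aromatic ring and the terminal carbon C7 of the allyl group. C7-C9 is the double bond of that allyl group, and in the product it becomes a single bond. Does anything break? The drawing marks no broken bond. In the product the unpaired electron sits on C9. The change drawn is a closure of a six-membered ring by an aryl radical onto an allyl group.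

What stands around these atoms? C5 has two ring neighbours: the carbon bearing the amide nitrogen and the carbon bearing the ethyl group. C9 is attached to a methylene group, and that methylene is bonded to the same nitrogen, which also carries the acryloyl group. The double bond of the acryloyl group is drawn unchanged in the product.

Two questions are open. How close are C7 and C5 in the transition structure, and how far has C7-C9 stretched there? For C7-C5, the calculation yields a C7-C5 separation of 2.33 Å at the transition state and a C7-C5 distance of 1.51 Å in the path's last minimum. Computed, C7-C9 shows C7-C9 at 1.32 Å at the path's reactant end, a C7-C9 distance of 1.35 Å at the saddle and a C7-C9 distance of 1.49 Å in the path's last minimum.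

How high is the climb? One convention for the energies: the zero is the path's first minimum, with gas-phase electronic energy. Both geometries and energies stem from the neural network potential OrbMol v2. The calculation gives a barrier of 4.7 kcal/mol. And where does the step finish? You get a reaction energy that comes to -38.1 kcal/mol from one end of the path to the other. The path began from a single initial conformer. The potential approximates ωB97M-V in def2-TZVPD.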